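Question: follow the step `Cl[C:3]1=[C:6](C2OCCO2)[O:10][C:8](=[O:9])[C:7]1=[O:5]>>[O+:9]#[C-:8].Cl[C:3]([C:6](C1OCCO1)=[O:10])=[C:7]=[O:5]` along its path, and say where the transition state lies, how the two breaking bonds relate to each other and how high the barrier is.

The reactant holds two five-membered rings. In the ring that reacts, C3 carries the chlorine, and C6 carries the second ring, which has two oxygens. C7 and C8 are neighbours, and each carries a doubly bonded oxygen: O5 on C7 and O9 on C8. C8 stands between C7 and O10. Both bonds that break, O10-C8 and C8-C7, are bonds of C8, so C8 leaves with O9 as carbon monoxide. In the remaining chain C7-C3 rises to a double bond, C3-C6 drops to a single bond and O10-C6 rises to a double bond, while in the departing carbon monoxide C8-O9 rises to a triple bond.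

The step drawn here, read from left to right, is a loss of carbon monoxide from a furan-2,3-dione to an alpha-oxoketene.

From the structures one would expect C8-C7 to be the weakest bond of the ring, since it joins two adjacent carbonyl carbons. The forecaster reasoned that O10-C8 should be shorter and stronger. It reasoned that C8-C7 would stretch first and that O10-C8 would go only in the tail of the path. The forecaster judged that the ketene and free carbon monoxide would lie above the closed ring, so the transition state should resemble the products and be late. The forecaster expected one transition state on a path of two stages. The forecaster assumed that this loss of carbon monoxide would need heating, and it guessed a barrier to suit.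

Now to the calculation. For all that comes next, energies are given in electronic energy at B3LYP-D3(BJ)/def2-SVP in the gas phase, unless something else is named, and a barrier is counted from the minimum at the reactant end of the path. Throughout, bond orders are Wiberg bond orders in the IAO basis.

The bonds to watch are O10-C8 and C8-C7. 24% into the stretch of the path in which the bonds change, the electronic energy at B3LYP-D3(BJ)/def2-SVP in the gas phase stands at 22.2 kcal/mol above the minimum at the reactant end of the path; O10-C8 is 1.85 Å long (bond order 0.47), C8-C7 is 1.76 Å long (0.69).

Do the two bonds change together or one after the other? The blind forecast that C8-C7 would change before O10-C8 along the path does not hold: along the path C8-C7 lags behind O10-C8. O10-C8 is half changed at 24% of the stretch of the path in which the bonds change, and C8-C7 is half changed at 43% of that stretch.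

Where does the transition state lie? The transition state comes at 52% of that stretch. The blind forecast that the transition state would be late holds: judged by how far the bond changes have come, the transition state is late.

How high is the saddle point? The calculation gives a barrier of 30.1 kcal/mol in electronic energy above the minimum at the reactant end of the path at B3LYP-D3(BJ)/def2-SVP in the gas phase. Beside it stands a barrier of 30.4 kcal/mol in electronic energy above the minimum at the reactant end of the path at ωB97M-V/def2-TZVP//B3LYP-D3(BJ)/def2-SVP in the gas phase. Turning to the height, the blind forecast of 32.0 kcal/mol for the barrier in electronic energy above the minimum at the reactant end of the path at B3LYP-D3(BJ)/def2-SVP in the gas phase was 1.9 kcal/mol too high, which counts as a hit.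

As for the shape of the path, the blind forecast that the path would run in two stages does not hold: the path has a single stage.

Again the eye goes to O10-C8 and C8-C7. 76% into the stretch of the path in which the bonds change, the electronic energy at B3LYP-D3(BJ)/def2-SVP in the gas phase stands at 28.6 kcal/mol above the minimum at the reactant end of the path; O10-C8 is 2.36 Å long (bond order 0.10), C8-C7 is 2.45 Å long (0.12).

The point at 76% of that stretch is not the path's end: its energy stands 7.4 kcal/mol above the minimum at the product end of the path. The step carries a 21.2 kcal/mol reaction energy in electronic energy between the minima at the two ends of the path at B3LYP-D3(BJ)/def2-SVP in the gas phase.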